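`N#CC[N:6]=[N+:4]=[N-:2].CN(C)C(=O)[CH:7]=[CH2:9]`

Start, as you always can, with the ring of five atoms in which everything happens here: N6, N4, N2, C7 and C9. Three of them come from the azide `N#CC[N:6]=[N+:4]=[N-:2]`, whose N6 carries the cyanomethyl group and whose N2 is the free end of the chain. The other two come from the alkene `CN(C)C(=O)[CH:7]=[CH2:9]`, where C7 bears the dimethylamide group and C9 is the methylene end. In the transition state, the amide carbonyl group is s-cis to the reacting C9-C7 double bond.

What has to happen to reach `CN(C)C(=O)[C@@H:7]1[N:2]=[N:4][N:6](CC#N)[CH2:9]1`? Two bonds form: N6-C9 is a new bond, and N2-C7 is a new bond as well. Inside the alkene, C9-C7 drops to a single bond. Inside the azide, N6-N4 drops to a single bond. The product is a ring of five members, with the amide group on C7 and the cyanomethyl group still on N6.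

That leaves you with questions which the drawing alone cannot answer. How high is the barrier? Where on the path does the transition state lie? And does the whole change come in one sweep or in separate stages?

Before you follow the path, two conventions. For the energies, the level is B3LYP-D3(BJ)/def2-SVP in the gas phase and the energies are given in electronic energy, unless something else is named; a barrier is counted from the complex of the two partners. For the bonds, the bond orders are of Wiberg's kind, in the IAO basis.

Now look at the two gaps that must close, nitrogen to carbon at each end of the azide. Where do the atoms stand at the reactant end of the stretch? In the calculation, 3% into the stretch of the path in which the bonds change, the electronic energy at B3LYP-D3(BJ)/def2-SVP in the gas phase stands at 9.9 kcal/mol above the complex of the two partners; N6-C9 is 2.49 Å long (bond order 0.07), N2-C7 is 2.68 Å long (0.04).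

Where is the top? According to the computed path, the transition state comes at 45% of the stretch of the path in which the bonds change, and judged by how far the bond changes have come, the transition state is early. At that summit the system stands at a barrier of 20.3 kcal/mol in electronic energy above the complex of the two partners at B3LYP-D3(BJ)/def2-SVP in the gas phase. On the same geometry, a second functional yields a barrier of 22.8 kcal/mol in electronic energy above the complex of the two partners at ωB97M-V/def2-TZVP//B3LYP-D3(BJ)/def2-SVP in the gas phase.

How do the two new bonds move through this region? You can mark each one by a single milestone: N6-C9 reaches half of its change at 50% of the stretch of the path in which the bonds change, and N2-C7 reaches half of its change at 58% of that stretch. As for the number of stages, along the path the bonds change in one stage.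

What remains is the product end. Keep your eye on the same two nitrogen-carbon distances and on the energy relative to where you began: 100% into the stretch of the path in which the bonds change, the electronic energy at B3LYP-D3(BJ)/def2-SVP in the gas phase stands at 10.6 kcal/mol below the complex of the two partners; N6-C9 is 1.51 Å long (bond order 0.94), N2-C7 is 1.61 Å long (0.90).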